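Which bonds have to be made and broken in `CC[CH:8](CC)[S:5][S@:4](C)=[O:2]>>CC[C:8](CC)=[S:5].C[S:4][OH:2]`?

The step drawn here, read from left to right, is a syn elimination of a thiosulfinate over five centres, giving a thiocarbonyl compound and a sulfenic acid.

H8-O2 is the bond to make; H8-C8 and S5-S4 are the bonds to break.

What does the reactant `CC[CH:8](CC)[S:5][S@:4](C)=[O:2]` carry at these atoms? C8 bears two ethyl groups, H8 and S5. S5 links C8 to S4, and S4 is a stereocentre as drawn, bearing a methyl group and a double bond to O2.

Which atoms meet at the saddle point? H8, C8, S5, S4 and O2 form a ring of five atoms there, with H8 between C8 and O2.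

What is new in `CC[C:8](=[S:5])CC` and `C[S:4][OH:2]`? C8-S5 rises to a double bond. S4-O2 drops to a single bond, and O2 now bears the former H8.

In this class one molecule passes through the saddle point; level, geometries and harmonic frequencies: B3LYP-D3(BJ)/def2-SVP, gas phase; both barriers count from the reactant at its lowest located minimum.

The energy that vibrations keep at absolute zero, the zero-point energy, differs between starting point and saddle point: that difference is added to the electronic barrier.

For this step the calculation gives 17.3 kcal/mol in electronic energy and 13.6 kcal/mol with zero-point energy: its correction is -3.7 kcal/mol.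

The corrections of 96 counted steps of the class have a median of -3.5 kcal/mol; four fifths lie from -3.9 kcal/mol to -3.3 kcal/mol; the step told here lies inside that range.

Once 3.5 kcal/mol was taken off, the electronic barrier came within the margin, 0.4 kcal/mol, of the barrier with zero-point energy in at least four of five counted steps; estimate a further step likewise.

Tried on this step: 17.3 kcal/mol with 3.5 kcal/mol taken off comes to 13.8 kcal/mol; the calculation gives 13.6 kcal/mol: 0.2 kcal/mol off, inside the margin. The def2-SVP basis is too small for the bonds of oxidised sulfur. B3LYP-D3(BJ)/def2-SVP puts this step's electronic barrier too low: on the same geometries ωB97M-V/def2-TZVP gives 28.6 kcal/mol.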